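For the step `N[c:9]1[n:6]o[cH:2][cH:4]1>>N[C:9]1=[CH:4][CH:2]2O[N:6]12`, how far and which way is the barrier corrected, and what margin belongs to a further step of its class? An amino group sits on C9, and C9 stands next to N6 in the ring; C2 and C4 each carry one hydrogen, with C2 next to the ring oxygen and C4 next to C9. The steps of one class all share one pattern of changing bonds between the same elements; in this step a carbon-nitrogen bond forms, an aromatic carbon-carbon bond becomes a double bond, an aromatic carbon-carbon bond becomes a single bond, an aromatic carbon-nitrogen bond becomes a single bond, an aromatic carbon-oxygen bond becomes a single bond and an aromatic nitrogen-oxygen bond becomes a single bond; the members are steps that start from one molecule, taken from two public data sets and computed anew. The sorting looks at the changing bonds and at which of them share an atom, at nothing beyond in the molecule; the members hold up to 10 non-hydrogen atoms.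

The reactant is an aminoisoxazole: a five-membered aromatic ring of C9, N6, the oxygen, C2 and C4, in which N6 and the oxygen are bonded to each other. N6 bears neither a hydrogen nor a substituent. C2 and N6 are both bonded to the oxygen, and the new bond C2-N6 closes between them. C9-C4 rises to a double bond. C2-C4 drops to a single bond, and C9-N6 drops to a single bond. The product is a bicycle with two new rings that share C2-N6: a three-membered ring of C2, N6 and the oxygen, and a four-membered ring of C2, C4, C9 and N6. C2 is now a saturated carbon with one hydrogen, and N6 is a nitrogen with three ring bonds. C9 and C4 are the ends of the double bond, with the amino group on C9 and a hydrogen on C4.

Both barriers count from the minimum at the reactant end of the path, at B3LYP-D3(BJ)/def2-SVP, with geometries and harmonic frequencies of that level, as an ideal gas at 298.15 K and 1 atm; in this class one molecule passes through the saddle point. To reach a free energy of activation the electronic barrier is corrected for zero-point energy, for thermal enthalpy and, through minus the temperature times its change, for entropy. This step has an electronic barrier of 93.7 kcal/mol; in free energy it stands at 89.9 kcal/mol: a correction of -3.8 kcal/mol. By itself the entropy term is -0.7 kcal/mol: on one molecule's way to the saddle point, translation and nearly all rotation stay as they were. Among 32 steps of this class the correction runs from -4.0 kcal/mol to -2.4 kcal/mol in four cases of five, with -3.5 kcal/mol as its median; the step told here lies inside that range. For a further step of the class: its electronic barrier less 3.5 kcal/mol, margin 1.1 kcal/mol: enough in at least four of five counted steps. Applied here the rule yields 90.2 kcal/mol, the calculation 89.9 kcal/mol; that leaves 0.3 kcal/mol, which is inside the margin.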